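The first thing a forecaster saw in `CC(=O)[N-:2]/[N+:1](C)=[N:6]/C.COC[CH:4]=[CH2:5]>>COC[C@H:4]1[N:2](C(C)=O)[N:1](C)[N:6](C)[CH2:5]1` was the acetyl group on N2. The forecaster reasoned that this group should pull the negative charge of N2 onto its carbonyl oxygen. As drawn, from left to right, this step is a 1,3-dipolar cycloaddition of an azimine to an alkene. Partner A is `C/[N:6]=[N+:1](\C)[N-:2]C(C)=O`, which bears N1, N2 and N6, and partner B is `[CH2:5]=[CH:4]COC`, which bears C4 and C5. As drawn, two bonds form, N6-C5 and N2-C4. The product carries a ring of three nitrogen atoms and two carbon atoms. N1 and N6 each bear a methyl group, C4 bears the methoxymethyl group, and C5 is the methylene end of the alkene.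

The forecaster reasoned that the pull of the acetyl group should make N2 a weaker nucleophile. The forecaster judged N6 to be the more exposed and more electron-rich end of the dipole. The forecaster assumed an ordinary olefin on the other side, with its larger orbital lobe at the terminal C5. Both effects should point the same way. N2-C4 should then trail, since it would pair the acylated nitrogen with the substituted carbon. The forecaster expected N6-C5 to be the shorter of the two forming distances at the transition state. The forecaster judged the closure strongly exothermic, since two sigma bonds would be built at the cost of two pi bonds. The forecaster reasoned that the transition state should therefore arrive early, with long forming bonds. The forecaster argued that azimines should be reactive dipoles, and that the barrier should stay moderate.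

The calculation now takes up these questions: how high the saddle point stands, how long the forming bonds are, and what the transition state looks like. Energies are given in electronic energy at ωB97X-D/def2-TZVP//B3LYP-D3(BJ)/def2-SVP in the gas phase, unless something else is named, and a barrier is counted from the complex of the two partners. The path has a single stage. The overall balance of the step is a reaction energy of -30.8 kcal/mol in electronic energy between the minima at the two ends of the path at ωB97X-D/def2-TZVP//B3LYP-D3(BJ)/def2-SVP in the gas phase. Crossing the saddle point takes a 21.9 kcal/mol barrier in electronic energy above the complex of the two partners at ωB97X-D/def2-TZVP//B3LYP-D3(BJ)/def2-SVP in the gas phase. The blind forecast of 14.0 kcal/mol for the barrier in electronic energy above the complex of the two partners at ωB97X-D/def2-TZVP//B3LYP-D3(BJ)/def2-SVP in the gas phase was 7.9 kcal/mol too low.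

The geometry of the saddle point comes next. At the N6 terminus, the optimised structure has N6-C5 measuring 2.04 Å at the transition state. The forecast of 2.15 Å for N6-C5 was 0.11 Å too long, which counts as a hit. At the acetyl-bearing terminus stands N2-C4 measuring 2.15 Å. The forecast of 2.40 Å for N2-C4 was 0.25 Å too long. For comparison, the finished ring has N6-C5 measuring 1.45 Å at the product end of the path and N2-C4 measuring 1.47 Å.

Bond orders are Wiberg bond orders in the IAO basis and charges are IAO charges, at B3LYP-D3(BJ)/def2-SVP. Turning to the frontier orbitals of the two partners, the gap from the HOMO of partner B to the LUMO of partner A at B3LYP-D3(BJ)/def2-SVP, 4.8 eV, is smaller than the gap from the HOMO of partner A to the LUMO of partner B at B3LYP-D3(BJ)/def2-SVP, 6.9 eV. As for charge, partner B has given up 0.07 e of charge at the transition state, and partner A has taken up 0.07 e of charge at the transition state. The forming bonds carry a bond order of 0.45 for N6-C5 at the transition state and a bond order of 0.35 for N2-C4. Inside the two partners, the calculation reports a bond order of 1.32 for N6-N1 and a bond order of 1.45 for C5-C4. N6-C5 stands at 45% of its change in bond order, and N2-C4 stands at 36% of its change in bond order. The two forming bonds have made 41% of their change in bond order on average, with a synchronicity of 0.89 at the transition state. The blind forecast that the transition state would be early does not hold: this is a central transition state.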